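`C/[N:6]=[CH:5]/[C:1](C(F)(F)F)=[CH:4]\[O:7][SiH:3](C)C>>C[N:6](/[CH:5]=[C:1](/C(F)(F)F)[CH:4]=[O:7])[SiH:3](C)C`

`C/[N:6]=[CH:5]/[C:1](C)=[CH:4]\[O:7][SiH:3](C)C>>C[N:6](/[CH:5]=[C:1](/C)[CH:4]=[O:7])[SiH:3](C)C`

One class holds both reactions shown: taken from left to right as drawn, either one is a 1,5-shift of a silyl group from oxygen to nitrogen.

The single change between the two structures is the group on C1: the trifluoromethyl member carries a trifluoromethyl group there, the methyl member a methyl group. On the left-hand side of each reaction stands an open chain of the atoms N6, C5, C1, C4 and O7, with a double bond between N6 and C5, a double bond between C1 and C4, and the silyl silicon Si3 on O7. On the right-hand side of each stands the same chain of atoms with Si3 on N6. In both members the N6-Si3 bond is new on the right-hand side, and the O7-Si3 bond is lost. C5-C1 rises to a double bond, and C4-O7 rises to a double bond. N6-C5 drops to a single bond, and C1-C4 drops to a single bond. The changed group stands on C1 on both sides, and C1 is itself an atom whose bonds change. On either side C1 lies two bonds from N6, two bonds from O7 and three bonds from Si3.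

Lower means further towards the negative; at 1.0 kcal/mol or less apart, two reaction energies are too close to call; the structures of reactants and products were optimised once, at B3LYP-D3(BJ)/def2-SVP, and their harmonic frequencies come from that level too; either member's reaction energy is a difference between the reactant and the product, each at its lowest located minimum: right-hand side less left-hand side; the four reaction energies are computed at B3LYP-D3(BJ)/def2-SVP for the gas phase; in the free energies the temperature is 298.15 K and each molecule is an ideal gas at 1 atm.

The trifluoromethyl member's reaction energy in electronic energy amounts to -1.1 kcal/mol, the methyl member's to 0.9 kcal/mol; the difference comes to 2.0 kcal/mol, and the lower value belongs to the trifluoromethyl member.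

In free energy the trifluoromethyl member shows a reaction energy of 0.1 kcal/mol, the methyl member one of 2.9 kcal/mol: the trifluoromethyl member is lower in reaction energy by 2.8 kcal/mol.

The methyl member's reaction energy less the trifluoromethyl member's equals the energy of an exchange on paper, in which the methyl member's reaction runs forwards and the trifluoromethyl member's backwards.

Between electronic energy and free energy the shifts in reaction energy are +1.2 kcal/mol for the trifluoromethyl member, +2.0 kcal/mol for the methyl member; with its sign, the difference is +2.0 kcal/mol before and +2.8 kcal/mol after the change, 0.8 kcal/mol apart.

The count for this class covers 32 pairs built from 35 reactions: the median shift of a reaction energy is 1.3 kcal/mol in size, the median change of a difference 0.2 kcal/mol; eight in ten differences change by 0.6 kcal/mol or less; 20 pairs can be ranked in electronic energy, and in free energy the ranking is unchanged in 17, reversed in none and lost, as too close, in 3; this pair was itself counted for the class.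

If a pair is a new one of this class, carry the difference in electronic energy over unchanged; eight times out of ten the difference in free energy lies within 0.6 kcal/mol of that; the ranking is kept in 17 of 20 ranked pairs; one reaction energy alone shifts by 1.3 kcal/mol in the median, at least double the 0.2 kcal/mol of a difference; the counts compare one setting with the other and give no verdict on the harmonic treatment.

This pair: a change of 0.8 kcal/mol in the difference, outside the 0.6 kcal/mol that covers eight pairs in ten; and the trifluoromethyl member keeps the lower reaction energy from electronic energy to free energy.

How often such an estimate holds was counted on some computed cases of the class; for further cases it may hold less often.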